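How high is the barrier for this ring to lose carbon dioxide, and what does that figure depend on?

Start with the drawing: `CO[C:4]1=[CH:2][C@@H:7](C)[O:1][C:9](=O)[CH2:6]1>>CO[C:4](/[CH:2]=[CH:7]/C)=[CH2:6].O=[C:9]=[O:1]`. The reactant is a six-membered ring. A methoxy group sits on C4 and a methyl group on C7, while C9 carries a carbonyl oxygen as well as the ring oxygen O1. C6 is a methylene group joined to C4 and C9. C6-C9 breaks and C7-O1 breaks. C6-C4 rises to a double bond, C2-C7 rises to a double bond, and O1-C9 rises to a double bond, while C4-C2 drops to a single bond.

The step drawn here, read from left to right, is a retro-hetero-Diels-Alder loss of carbon dioxide from a 3,6-dihydro-2-pyranone to a diene.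

From the structures, one would expect the methoxy group on C4 to push density toward the breaking C6-C9 bond. The methyl group on C7 should weaken C7-O1 by easing positive character at C7. The forecaster reasoned that both groups would trim the barrier, but that two sigma bonds would still have to stretch. For the far end of the step, the forecaster reasoned that the second carbon-oxygen pi bond of carbon dioxide would be very favourable, and that the methoxy diene would be well stabilised. The forecaster expected a reaction energy mildly downhill.

Now the ground rules: the level is ωB97M-V/def2-TZVP//B3LYP-D3(BJ)/def2-SVP in the gas phase and the energies are given in electronic energy, unless something else is named; a barrier is counted from the reactant at its lowest located minimum. On that footing, the calculation finds a barrier of 33.7 kcal/mol in electronic energy above the reactant at its lowest located minimum at ωB97M-V/def2-TZVP//B3LYP-D3(BJ)/def2-SVP in the gas phase. The blind forecast of 43.0 kcal/mol for the barrier in electronic energy above the reactant at its lowest located minimum at ωB97M-V/def2-TZVP//B3LYP-D3(BJ)/def2-SVP in the gas phase was 9.3 kcal/mol too high.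

A second starting point exists: the minimum that the path itself reaches at its reactant end. That start gives a barrier of 29.1 kcal/mol in electronic energy above the minimum at the reactant end of the path at ωB97M-V/def2-TZVP//B3LYP-D3(BJ)/def2-SVP in the gas phase.

Next, hold the geometries fixed and vary the method. With the saddle point and the minima on both sides kept as optimised at B3LYP-D3(BJ)/def2-SVP, the barrier in electronic energy above the reactant at its lowest located minimum in the gas phase comes to 29.4 kcal/mol at B3LYP-D3(BJ)/def2-SVP, 29.3 kcal/mol at B3LYP/6-31G(d), 28.6 kcal/mol at B3LYP-D3(BJ)/6-31G(d), 26.3 kcal/mol at B3LYP-D3(BJ)/def2-TZVP and 33.7 kcal/mol at ωB97M-V/def2-TZVP. For the first alternative, set against B3LYP-D3(BJ)/def2-SVP, B3LYP/6-31G(d)//B3LYP-D3(BJ)/def2-SVP moves the barrier, counted from the reactant at its lowest located minimum, by 0.1 kcal/mol, which counts as about the same, both in electronic energy in the gas phase. For the second, set against B3LYP-D3(BJ)/def2-SVP, B3LYP-D3(BJ)/6-31G(d)//B3LYP-D3(BJ)/def2-SVP moves the barrier, counted from the reactant at its lowest located minimum, by 0.8 kcal/mol, which counts as about the same, both in electronic energy in the gas phase. For the third, set against B3LYP-D3(BJ)/def2-SVP, B3LYP-D3(BJ)/def2-TZVP//B3LYP-D3(BJ)/def2-SVP lowers the barrier, counted from the reactant at its lowest located minimum, by 3.1 kcal/mol, both in electronic energy in the gas phase.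

Two solvents come last, each in two continuum models. Starting with one of them, going from the gas phase to a conductor-like polarizable continuum model of toluene at B3LYP-D3(BJ)/def2-SVP, in electronic energy, lowers the barrier, counted from the reactant at its lowest located minimum, by 2.6 kcal/mol, and going from the gas phase to the SMD (solvation model based on density) continuum model of toluene at B3LYP-D3(BJ)/def2-SVP, in electronic energy, lowers the barrier, counted from the reactant at its lowest located minimum, by 1.6 kcal/mol. For the other solvent, going from the gas phase to a conductor-like polarizable continuum model of acetonitrile at B3LYP-D3(BJ)/def2-SVP, in electronic energy, lowers the barrier, counted from the reactant at its lowest located minimum, by 4.8 kcal/mol, and going from the gas phase to the SMD (solvation model based on density) continuum model of acetonitrile at B3LYP-D3(BJ)/def2-SVP, in electronic energy, lowers the barrier, counted from the reactant at its lowest located minimum, by 3.7 kcal/mol.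

Where does the step lead? It ends with a -3.5 kcal/mol reaction energy in electronic energy between the minima at the two ends of the path at ωB97M-V/def2-TZVP//B3LYP-D3(BJ)/def2-SVP in the gas phase. Beside that stands a -4.3 kcal/mol reaction energy in electronic energy between the minima at the two ends of the path at B3LYP-D3(BJ)/def2-SVP in the gas phase. The calculation also has a 2.9 kcal/mol reaction energy in electronic energy between the separate, relaxed molecules of the two sides at ωB97M-V/def2-TZVP//B3LYP-D3(BJ)/def2-SVP in the gas phase. The blind forecast of -10.0 kcal/mol for the reaction energy in electronic energy between the separate, relaxed molecules of the two sides at ωB97M-V/def2-TZVP//B3LYP-D3(BJ)/def2-SVP in the gas phase was 12.9 kcal/mol too low.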